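In `C[N-:4][N+:9]#[C:7]C(F)(F)F` a methyl group sits on N4, which carries the formal negative charge, and a trifluoromethyl group sits on C7, the carbon at the other end of the three-atom chain. Between them stands N9, with the formal positive charge and a triple bond to C7; N9 bears no group of its own. In `CCS(=O)(=O)[C:5]#[N:1]` an ethylsulfonyl group sits on C5, joined through its sulfur atom, and C5 has a triple bond to N1, which bears no group. The step as drawn is `C[N-:4][N+:9]#[C:7]C(F)(F)F.CCS(=O)(=O)[C:5]#[N:1]>>CCS(=O)(=O)[c:5]1[n:4](C)[n:9][c:7](C(F)(F)F)[n:1]1`. The step drawn here, read from left to right, is a 1,3-dipolar cycloaddition of a nitrile imine to a nitrile. Two bonds form, C7-N1 and N4-C5. They join the ends of the three-atom chain to the two atoms of the cyano group, so a ring closes. In the drawn product the five ring atoms run C5, N4, N9, C7, N1, and N1 is bonded back to C5. The methyl group remains on N4, the trifluoromethyl group on C7 and the ethylsulfonyl group on C5. The methyl-bearing N4 thus stands next to the sulfonyl-bearing C5, while C7 has N9 and N1 as its ring neighbours. C7-N9 and N1-C5, both triple bonds in the drawn reactants, lie inside this ring in the product.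

What the drawing leaves open can be read only along the path, and two conventions apply there. The level is B3LYP-D3(BJ)/def2-SVP in the gas phase and the energies are given in electronic energy, unless something else is named; a barrier is counted from the complex of the two partners. The bond orders are of Wiberg's kind, in the IAO basis and the charges are IAO charges. Where does the transition state lie? The transition state lies at 29% of the stretch of the path in which the bonds change. The atoms to watch at this point are C7 and N1, and N4 and C5: at 29% of the stretch of the path in which the bonds change the electronic energy at B3LYP-D3(BJ)/def2-SVP in the gas phase is 5.4 kcal/mol above the complex of the two partners, with C7-N1 at 2.33 Å (bond order 0.19), N4-C5 at 2.17 Å (0.24). How high is the barrier at the transition state? The calculation finds a barrier of 5.4 kcal/mol in electronic energy above the complex of the two partners at B3LYP-D3(BJ)/def2-SVP in the gas phase, set beside a barrier of 7.8 kcal/mol in electronic energy above the complex of the two partners at ωB97M-V/def2-TZVP//B3LYP-D3(BJ)/def2-SVP in the gas phase. How far have the bond changes come at the transition state? Judged by how far the bond changes have come at the transition state, 15% on average (under 40% early, over 60% late), the transition state is early; the per cent of the stretch says where it lies on the way, which is another measure. Along the path the bonds change in one stage. Then C7-N1 and N4-C5 are the bonds to look at again: at 97% of the stretch of the path in which the bonds change the electronic energy at B3LYP-D3(BJ)/def2-SVP in the gas phase is 63.5 kcal/mol below the complex of the two partners, with C7-N1 at 1.46 Å (bond order 1.20), N4-C5 at 1.41 Å (1.21). The point at 97% of that stretch is not the path's end: its energy stands 25.4 kcal/mol above the minimum at the product end of the path. The step as a whole comes with a -88.9 kcal/mol reaction energy in electronic energy between the minima at the two ends of the path at B3LYP-D3(BJ)/def2-SVP in the gas phase.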